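Start with the bonds that have to be made and broken, named by their labels, in this reaction: `C[N:6]=[N+:2]=[N-:5].Fc1cc(F)cc([C:7]#[CH:3])c1>>C[n:6]1[n:2][n:5][cH:3][c:7]1-c1cc(F)cc(F)c1`. As drawn, from left to right, this step is a 1,3-dipolar cycloaddition of an azide to an alkyne.

What do you have on the left? Two molecules. One is methyl azide, `C[N:6]=[N+:2]=[N-:5]`, a chain of three nitrogens: N6 carries the methyl group, the central N2 has the formal plus charge, and N5 at the far end has the formal minus charge. The other is `[CH:3]#[C:7]c1cc(F)cc(F)c1`, an alkyne with a triple bond between C7 and C3. C3 carries a hydrogen, and C7 carries a phenyl ring with two fluorines, each meta to the alkyne. On the right you have one molecule, `Cn1nncc1-c1cc(F)cc(F)c1`, a triazole: a five-membered ring with three nitrogens and two carbons.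

Which bonds are new? N6-C7 forms, and N5-C3 forms, each one joining an end of the azide chain to an end of the alkyne. Which bonds are gone? As drawn, no pair of bonded atoms comes apart. C7-C3, a triple bond on the left, is drawn as a ring bond on the right. And what about the formal charges at N2 and N5? The product as drawn carries none. Where do the substituents end up? N6 with its methyl group is bonded to C7 with its aryl ring, and you find those two groups on adjacent ring atoms.

The class is one in which two molecules become one; for both reaction energies the reactant side's energy is taken off the product side's: a difference between the separate, relaxed molecules of the two sides; the level is B3LYP-D3(BJ)/def2-SVP in the gas phase, for geometries and harmonic frequencies too; free energies are for ideal gases at 298.15 K, each species at 1 atm. For this step the calculation gives a reaction energy of -74.2 kcal/mol in electronic energy and of -55.8 kcal/mol in free energy: its correction is +18.4 kcal/mol. By itself the entropy term is +14.6 kcal/mol: of two molecules' translation and rotation only one molecule's is left in the product; the rest of the correction, +3.8 kcal/mol, is zero-point energy and thermal enthalpy. Over all 22,021 computed steps in which two molecules become one, whatever their class, none larger than 28 non-hydrogen atoms, the correction has a median of +18.1 kcal/mol, and four in five lie between +16.1 kcal/mol and +19.7 kcal/mol; for a step whose class is not counted, that gives: electronic reaction energy plus 18.1 kcal/mol, margin 2.0 kcal/mol. The margin is too narrow for some kinds of joining, though, whose correction is only about 15 kcal/mol. In this class by itself 427 steps are counted: a median correction of +18.3 kcal/mol, with four in five from +16.9 kcal/mol to +19.8 kcal/mol; this step lies inside that range. Knowing the class sharpens the estimate: add 18.3 kcal/mol to the electronic reaction energy of a further step to reach the one in free energy, margin 1.5 kcal/mol, as far as that range reaches from the median; the margins told here describe the correction's spread, not the reaction energy's accuracy. Here the rule by the count of molecules yields -56.1 kcal/mol and the calculation -55.8 kcal/mol: a gap of 0.3 kcal/mol, inside that rule's margin of 2.0 kcal/mol. Worked with the class's median, -74.2 kcal/mol plus 18.3 kcal/mol comes to -55.9 kcal/mol, 0.1 kcal/mol from the computed -55.8 kcal/mol, inside the class's margin of 1.5 kcal/mol; of the two the class's rule lands nearer.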